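Here is the structure to read: `[NH:1]([C:6](=[O:7])/[C:3](=[N:5]/Nc1ccc(cc1)Cl)C(=O)C)[c:2]1sc2c(CCCC2)c1C(OCC)=O`. Start at the ethyl ester and walk inward. Its carbonyl carbon hangs on a thiophene ring, and the far edge of that ring is fused to a saturated ring of carbons. The neighbouring ring carbon, C2, is bonded to the sulfur and carries N1. N1 holds H1 and C6, the amide carbon, and C6 bears O7 by a double bond. From C6 the chain goes on to C3, which holds an acetyl group and a double bond to N5, and N5 leads through a second nitrogen to a chlorophenyl ring. No bond forms or breaks: this is a turn around the bond from carbon to nitrogen of an N-aryl amide. The part to watch is C6-N1, with the thiophene on the nitrogen end and the hydrazone arm on the carbonyl end. The structures and energies were taken from a neural network potential, OrbMol v2.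

Questions before any numbers. Which group swaps places with which around the carbonyl? Does N1 stay flat during the turn, or does it fold? H1 and N5 sit on neighbouring arms, so does a contact between them survive? Does the hydrazone arm stay in plane with the amide? What does the whole trip cost?

Sides first. In the form it leaves C2 stands on the side of O7, and in the form it reaches H1 does. The dihedral angle O7-C6-N1-C2 reads -114° at the saddle point, against about 0° in the form it leaves and about -175° in the form it reaches. The torsion angle O7-C6-N1-H1 reads 108° at the saddle, against about 180° in the form it leaves and about 20° in the form it reaches. At the saddle point C2 and H1 straddle the carbonyl plane and lean away from O7.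

Now the bonds on the moving part. In the form it leaves C6-N1 is 1.36 Å, at the saddle point 1.44 Å, in the form it reaches 1.38 Å. C6-O7 is 1.22 Å in the form it leaves, 1.20 Å at the saddle and 1.21 Å in the form it reaches. C6-C3 runs from 1.49 Å through 1.48 Å at the saddle point to 1.49 Å.

Then the nitrogen and its surroundings. At the transition state the total of the bond angles around N1 comes to about 345°; it is 360° in the form it leaves and 359° in the form it reaches. A turn about C2-N1 comes with the motion. The contact H1···N5 runs from 2.2 Å in the form it leaves to 2.8 Å at the saddle point and to 3.6 Å in the form it reaches. In the form it leaves the twist about C6-C3 (zero when flat) is about 0°, at the saddle point about 5°, in the form it reaches about 35°. OrbMol v2 was fitted to ωB97M-V in def2-TZVPD.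

Energies last. Counting starts at the first minimum, in gas-phase electronic energy, unless said otherwise. The turn costs a 16.8 kcal/mol barrier in electronic energy. The path started from one initial conformer. The end lies 8.3 kcal/mol above the start in electronic energy, leaving a return barrier of 8.5 kcal/mol in electronic energy. With thermal terms included the turn takes 17.0 kcal/mol as the free energy of activation at 298 K and one atmosphere (low modes after Grimme), and in free energy at 298 K the end lies at 8.1 kcal/mol against the start. One route stays open on the page. Just one of the two ways over the top was calculated.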